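`Clc1cccc([N:5]=[N+:6]=[N-:9])c1.O=C1OC[CH:2]=[CH:1]1`

In the azide, the aromatic ring with its chlorine atom sits on N5, while N9 is the free end of the nitrogen chain; in the five-membered lactone, C1 stands next to the carbonyl carbon and C2 next to the ring methylene: `Clc1cccc([N:5]=[N+:6]=[N-:9])c1.O=C1OC[CH:2]=[CH:1]1>>O=C1OC[C@@H:2]2[N:9]=[N:6][N:5](c3cccc(Cl)c3)[C@H:1]12`. Two bonds must form, N5-C1 and N9-C2, and C1-C2 and N5-N6 each drop to a single bond. The step drawn here, read from left to right, is a 1,3-dipolar cycloaddition of an azide to an alkene.

The forecaster reasoned that the barrier would include a distortion penalty for bending the azide. The forecaster argued that the alkene of the lactone would give up its conjugation with the carbonyl. From trading two pi bonds for two strong new bonds one would expect an exothermic step. The forecaster expected the lost conjugation to temper that gain.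

For the numbers that come next, the level is ωB97M-V/def2-TZVP//B3LYP-D3(BJ)/def2-SVP in the gas phase, the energies are given in electronic energy and a barrier is counted from the separated molecules, unless something else is named. The climb to the saddle point comes out as a 19.5 kcal/mol barrier in electronic energy above the separated molecules at ωB97M-V/def2-TZVP//B3LYP-D3(BJ)/def2-SVP in the gas phase. The blind forecast of 19.0 kcal/mol for the barrier in electronic energy above the separated molecules at ωB97M-V/def2-TZVP//B3LYP-D3(BJ)/def2-SVP in the gas phase lies 0.5 kcal/mol under the calculated value and counts as a hit.

That count starts from the separated molecules. The two partners can also sit together in a complex, and the minimum at the reactant end of the path offers a second zero. Counted from this complex, the same saddle point carries a 26.6 kcal/mol barrier in electronic energy above the complex of the two partners at ωB97M-V/def2-TZVP//B3LYP-D3(BJ)/def2-SVP in the gas phase. Between the two zeros, counted from the complex of the two partners the barrier in electronic energy at B3LYP-D3(BJ)/def2-SVP in the gas phase is 9.8 kcal/mol higher than counted from the separated molecules. The depth of the complex is no sharp number here: in a double-zeta basis close partners borrow each other's basis functions, and that lowers both the complex and the transition state by a few kcal/mol against the separated molecules.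

A second question concerns the method behind the energy, since the geometries can stay fixed while the method changes. With the saddle point and the minima on both sides kept as optimised at B3LYP-D3(BJ)/def2-SVP, the barrier in electronic energy above the separated molecules in the gas phase comes to 12.3 kcal/mol at B3LYP-D3(BJ)/def2-SVP, 11.0 kcal/mol at B3LYP-D3(BJ)/6-31G(d), 12.0 kcal/mol at PBE0-D3(BJ)/def2-SVP, 18.5 kcal/mol at ωB97X-D/6-311+G(d,p) and 19.5 kcal/mol at ωB97M-V/def2-TZVP. Each alternative can also be held against the level of the geometries. For the first comparison, set against B3LYP-D3(BJ)/def2-SVP, B3LYP-D3(BJ)/6-31G(d)//B3LYP-D3(BJ)/def2-SVP lowers the barrier, counted from the separated molecules, by 1.3 kcal/mol; both barriers are in electronic energy in the gas phase. Next, set against B3LYP-D3(BJ)/def2-SVP, PBE0-D3(BJ)/def2-SVP//B3LYP-D3(BJ)/def2-SVP moves the barrier, counted from the separated molecules, by 0.3 kcal/mol: the two values count as about the same; both barriers are in electronic energy in the gas phase. In the third comparison, set against B3LYP-D3(BJ)/def2-SVP, ωB97X-D/6-311+G(d,p)//B3LYP-D3(BJ)/def2-SVP raises the barrier, counted from the separated molecules, by 6.2 kcal/mol; both barriers are in electronic energy in the gas phase.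

The path ends at the product `O=C1OC[C@@H:2]2[N:9]=[N:6][N:5](c3cccc(Cl)c3)[C@H:1]12`, in which the lactone ring shares C1 and C2 with the new ring that holds N5, N6 and N9. The calculation finds a reaction energy that comes to -18.5 kcal/mol in electronic energy between the minima at the two ends of the path at ωB97M-V/def2-TZVP//B3LYP-D3(BJ)/def2-SVP in the gas phase. The optimised minima also carry a reaction energy that comes to -14.2 kcal/mol in electronic energy between the minima at the two ends of the path at B3LYP-D3(BJ)/def2-SVP in the gas phase. The separate molecules show a reaction energy that comes to -25.6 kcal/mol in electronic energy between the separate, relaxed molecules of the two sides at ωB97M-V/def2-TZVP//B3LYP-D3(BJ)/def2-SVP in the gas phase. The blind forecast of -25.0 kcal/mol for the reaction energy in electronic energy between the separate, relaxed molecules of the two sides at ωB97M-V/def2-TZVP//B3LYP-D3(BJ)/def2-SVP in the gas phase lies 0.6 kcal/mol over the calculated value and counts as a hit.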